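What sits on the reacting atoms of `[CH:8]#[N+:4][CH2-:2].Fc1ccccc1[C:1]#[CH:6]>>Fc1ccccc1[C:1]1=[CH:6][CH:8]=[N:4][CH2:2]1`? C1 carries a phenyl ring with fluorine on the ring carbon next to the point of attachment, and C6, the other alkyne carbon, carries one hydrogen. On the other molecule, C2 is a methylene end with a formal negative charge, N4 bears a formal positive charge, and C8 carries one hydrogen. The step drawn here, read from left to right, is a 1,3-dipolar cycloaddition of a nitrile ylide to an alkyne. Partner A is `[CH:8]#[N+:4][CH2-:2]`, which bears C2, N4 and C8, and partner B is `[CH:6]#[C:1]c1ccccc1F`, which bears C1 and C6. Which bonds must change? Two bonds form, C8-C6 and C2-C1. C6-C1 and N4-C8 each drop to a double bond. The drawn product holds a five-membered ring.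

What might the structures alone lead one to think? The forecaster reasoned that a nitrile ylide is a highly reactive dipole, and it expected a low barrier for that reason. It took C2 for the nucleophilic carbon, probably mistakenly, as in this nitrile ylide that is more likely C8, and it reasoned that this path sends C2 to the aryl-bearing carbon C1. On that premise, the forecaster judged that pairing electronically less than natural, and it expected the barrier to sit a bit above that of a perfectly matched pair. The weaker electronic pull at C1 should keep C2-C1 the longer contact, while C8 should come closer to the terminal carbon C6. The forecaster expected a moderately asynchronous transition state with C8-C6 as the more developed bond.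

Where do the two contacts stand at the transition state? The optimised structure has 2.33 Å for C8-C6 and 2.59 Å for C2-C1 at the transition state. The forecast of 2.30 Å for C8-C6 is 0.03 Å shorter than the calculated value and counts as a hit. The forecast of 2.38 Å for C2-C1 is 0.21 Å shorter than the calculated value. How much bond does each distance stand for? Bond orders are Wiberg bond orders in the IAO basis and charges are IAO charges, at B3LYP-D3(BJ)/def2-SVP. The calculation finds C8-C6 with a bond order of 0.26 at the transition state and C2-C1 with a bond order of 0.17. C8-C6 has covered 22% of the way to its product bond order, and C2-C1 has covered 17% of the way to its product bond order. The blind forecast that C8-C6 would be further along than C2-C1 at the transition state has the numbers leaning in its favour: they put C8-C6 ahead, though not by enough on every measure for a firm call.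

Where on the path does this structure lie? On average the two forming bonds stand at 20% of their change in bond order at the transition state, and this is an early transition state. Is there a stopping point on the way? The path runs in one stage. Which partner gives up charge on the way to this structure? Partner A has given up 0.14 e of charge at the transition state, and partner B has taken up 0.14 e of charge at the transition state. The frontier orbitals speak to the same question: the gap from the HOMO of partner B to the LUMO of partner A at B3LYP-D3(BJ)/def2-SVP, 6.2 eV, is larger than the gap from the HOMO of partner A to the LUMO of partner B at B3LYP-D3(BJ)/def2-SVP, 4.5 eV.

How high is the climb? The level is B3LYP-D3(BJ)/def2-TZVP//B3LYP-D3(BJ)/def2-SVP in the gas phase and the energies are given in electronic energy, unless something else is named; a barrier is counted from the separated molecules. The calculation arrives at a barrier in electronic energy above the separated molecules at B3LYP-D3(BJ)/def2-TZVP//B3LYP-D3(BJ)/def2-SVP in the gas phase that comes to 6.7 kcal/mol. The blind forecast of 9.0 kcal/mol for the barrier in electronic energy above the separated molecules at B3LYP-D3(BJ)/def2-TZVP//B3LYP-D3(BJ)/def2-SVP in the gas phase lies 2.3 kcal/mol over the calculated value. How much does that figure depend on the choice of method? The barrier in electronic energy above the separated molecules in the gas phase, always with the saddle point and the minima on both sides as optimised at B3LYP-D3(BJ)/def2-SVP, comes to 4.7 kcal/mol at B3LYP-D3(BJ)/def2-SVP, 3.4 kcal/mol at B3LYP-D3(BJ)/6-31G(d), 6.8 kcal/mol at M06-2X/6-311+G(d,p), 8.2 kcal/mol at ωB97X-D/6-311+G(d,p) and 6.7 kcal/mol at B3LYP-D3(BJ)/def2-TZVP. And what happens once a surrounding continuum is added? Going from the gas phase to the SMD (solvation model based on density) continuum model of acetonitrile at B3LYP-D3(BJ)/def2-SVP, in electronic energy, raises the barrier, counted from the separated molecules, by 1.9 kcal/mol. Where does the step end? The two sides are linked by a reaction energy of -88.9 kcal/mol in electronic energy between the separate, relaxed molecules of the two sides at B3LYP-D3(BJ)/def2-TZVP//B3LYP-D3(BJ)/def2-SVP in the gas phase. This step's reaction energy is better taken from ωB97M-V/def2-TZVP, which on the same geometries gives -96.7 kcal/mol. ωB97M-V/def2-TZVP also gives this step a barrier of 7.9 kcal/mol, though there it is not clearly the better level.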